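Here is the step on the board, so look at it with me: `c1c(S(=O)(N2CCN(C)CC2)=O)cc(-c2[nH:7][c:5](c3c(O)cc(OC)c(CC)c3n2)=[O:6])c(OCC)c1.[OH2:9]>>O(c1ccc(S(N2CCN(CC2)C)(=O)=O)cc1-c1nc2c([c:5]([n:7]1)[OH:6])c(O)cc(OC)c2CC)CC.[OH2:9]`

As its first thought, the forecaster pictured one water bridging N7 and O6 in a cyclic relay. The forecaster saw the structures, the bonds that change, the method and what was asked, but no number. In one concerted event H7 should pass from N7 to O9, while H9 should pass from O9 to O6.

What would the water buy? The forecaster reasoned that a direct shift would be very hard and that the bridge would ease it. What should the climb cost, then? The forecaster argued that both favourable contacts between the two partners would have to distort at the saddle point. It thought that the hydroxy group near O6 would make that oxygen a somewhat poorer acceptor at one lone pair and would also polarize the carbonyl group. It expected only a mild electron-withdrawing effect from the remote sulfonamide group. From all this it guessed a figure for the barrier.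

And the lengths? The forecaster reasoned that the carbonyl oxygen would be the better base and, mistakenly, that N7-H7 would be the harder bond to make acidic, though this lactam N-H is in fact more acidic than the water's O-H. Both protons should sit near the centre of their transfers, and the transition state should be slightly asynchronous. H9 should remain a little closer to O9 than a fully transferred proton would be. It guessed a length for N7-H7 and a length for H9-O9.

The change drawn is a proton shift from a nitrogen to the oxygen of the carbonyl group beside it, with water carrying the proton.

Now set the two sides next to each other yourself. In the reactant H7 sits on N7 and O6 is double-bonded to C5; in the product the former H9 sits on O6 and H7 belongs to the water. O6-H9 and H7-O9 form, N7-H7 and H9-O9 break, and C5-O6 becomes a single bond.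

Energies are gas-phase electronic energy, counted from the complex of both partners. OrbMol v2 (a neural network potential) produced both geometries and energies. The potential was built to copy ωB97M-V/def2-TZVPD. Electronic energies were corrected by a small network taught on similar steps at the potential's target DFT level.

How high is the climb, then? The computation finds a 20.2 kcal/mol barrier for this step. The blind guess of 18.0 kcal/mol for the barrier turned out 2.2 kcal/mol too low. Note also a reaction energy of 10.1 kcal/mol between the path's two minima, where the products remain together as one complex. The barrier starts from a single conformer and arrangement of the partners, and a lower one may exist.

Now the bonds, and one definition: bond orders are Wiberg's, taken from GFN2-xTB. Take the two bonds that form. In the product you find O6-H9 measuring 0.99 Å at the end of the path and H7-O9 at 0.98 Å at the product end of the path. At the transition state the optimised structure has O6-H9 at 1.17 Å at the transition state and H7-O9 at 1.21 Å in the transition state. H7-O9 in the transition state, 1.21 Å, is longer than O6-H9, 1.17 Å. That same structure carries O6-H9 with a bond order of 0.47 at the transition state and H7-O9 with a bond order of 0.47. Where is the carbonyl bond? The saddle point gives C5-O6 with a bond order of 1.28.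

Which bonds remain? The two that break. Begin on the nitrogen side, where the computed structure shows N7-H7 with a bond order of 0.40. How long is that bond? Set N7-H7 at 1.02 Å at the start of the path beside an N7-H7 separation of 1.29 Å at the saddle. The guess of 1.27 Å for N7-H7 was 0.02 Å too short.

The water's own bond remains, with H9-O9 with a bond order of 0.37. Here the calculation places H9-O9 at 0.98 Å at the path's start and H9-O9 at 1.27 Å in the transition structure. The forecast of 1.22 Å for H9-O9 turned out 0.05 Å too short. Zero-point energy is missing from the electronic energies, while a hydrogen moves in this step. A hydrogen bond that is not drawn joins a hydroxyl hydrogen that stays on its atom to O6 at all three points.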